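`O=C1CC[N+:8](=[CH2:3])[N-:5]1.C=CC[CH:1]=[CH2:6]>>C=CC[C@H:1]1[CH2:3][N:8]2CCC(=O)[N:5]2[CH2:6]1`

`O=C1CC[N+:8](=[CH2:3])[N-:5]1.C[CH:1]=[CH2:6]>>C[C@@H:1]1[CH2:3][N:8]2CCC(=O)[N:5]2[CH2:6]1`

Taken from left to right as drawn, each of the two reactions is a 1,3-dipolar cycloaddition of an azomethine imine to an alkene.

The allyl member and the methyl member share their left-hand partner, the azomethine imine, a five-membered ring that holds a carbonyl group and two adjacent nitrogen atoms. In it N8 bears the formal positive charge and a double bond to the exocyclic methylene carbon C3, while N5, bonded to the carbonyl carbon, bears the formal negative charge. The other molecule on the left-hand side is an alkene, with the terminal methylene carbon C6 doubly bonded to C1. The right-hand side of each reaction is a single uncharged molecule of two five-membered rings that share the two nitrogen atoms. Its new ring runs through C1, C3, N8, N5 and C6. Two bonds form, C3-C1 and N5-C6. C3-N8 and C1-C6 each drop to a single bond, and both formal charges are gone. The one group changed is the substituent on C1: an allyl group in the allyl member, a methyl group in the methyl member. On the left-hand side it sits on an alkene carbon, on the right-hand side on a ring carbon next to C3 and C6, and on both sides C1 is an atom whose bonds change.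

The reaction energies compared are electronic ones, from the single level B3LYP-D3(BJ)/def2-SVP; reaction energies are ranked with their signs, the more negative being the lower, and not ranked at 1.0 kcal/mol or less apart; a reaction energy is, for both members, the difference between the separate, relaxed molecules of the two sides, left-hand side subtracted from right-hand side; in the solvent model no structure is relaxed again: reactants and products stand as optimised in the gas phase.

The reaction energies in the gas phase are -43.6 kcal/mol (the allyl member) and -42.2 kcal/mol (the methyl member): the allyl member is lower in reaction energy by 1.4 kcal/mol.

In a conductor-like polarizable continuum model of acetonitrile the allyl member shows a reaction energy of -37.4 kcal/mol, the methyl member one of -35.9 kcal/mol: the allyl member is lower in reaction energy by 1.5 kcal/mol.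

The methyl member's reaction energy less the allyl member's equals the energy of an exchange on paper, in which the methyl member's reaction runs forwards and the allyl member's backwards.

The shifts from the gas phase to the conductor-like model of acetonitrile are +6.2 kcal/mol (the allyl member) and +6.3 kcal/mol (the methyl member); the difference reads +1.4 kcal/mol in the gas phase and +1.5 kcal/mol in the conductor-like model of acetonitrile and so changes by 0.1 kcal/mol.

Within the class (288 counted pairs from 303 reactions), signs aside, the median is 5.5 kcal/mol for a reaction energy's shift and 0.8 kcal/mol for a difference's change, and 1.6 kcal/mol bounds the change in eight pairs out of ten; a lower member can be named in the gas phase in 200 pairs: in the conductor-like model of acetonitrile the same member is lower in 165, the other in 3, and the call is too close in 32; this pair was itself counted for the class.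

In the case of one more pair from this class, take the difference in the conductor-like model of acetonitrile to be its value in the gas phase: within 1.6 kcal/mol of that value eight times out of ten; in 165 of the 200 ranked pairs the lower member stays the same; one reaction energy alone shifts by 5.5 kcal/mol in the median, at least double the 0.8 kcal/mol of a difference; the counts compare one setting with the other and give no verdict on the continuum model.

This pair's own difference changes by 0.1 kcal/mol between the two settings, within the rule's 1.6 kcal/mol; in the gas phase as in the conductor-like model of acetonitrile, the lower reaction energy belongs to the allyl member.

How often such an estimate holds was counted on some computed cases of the class; for further cases it may hold less often.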